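In the reaction `c1cncc(/[CH:1]=[CH:2]/[CH2:8][O:9][CH:4]=[CH2:3])c1>>c1cncc([C@H:1]([CH2:3][CH:4]=[O:9])[CH:2]=[CH2:8])c1`, the one substituent on the reacting chain sits on C1: a nitrogen-bearing ring, joined through the ring carbon meta to its nitrogen. Apart from that ring, C1 bears a single hydrogen and is doubly bonded to C2, and the double bond is drawn trans. C2 is joined to the methylene carbon C8, and C8 to the ether oxygen O9. O9 in turn is joined to C4, the inner carbon of a vinyl group whose terminal methylene is C3. The reactant is therefore an allyl vinyl ether: an allyl unit made of C1, C2 and C8, and a vinyl unit made of C4 and C3, linked through O9. Both structures are neutral, and they are isomers.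

Setting the two drawings side by side shows what has to change. C1 and C3, the two ends of this chain, share no bond in the reactant and are bonded in the product, so C3-C1 forms. The ether link is gone from the product, so O9-C8 breaks. O9 is now the oxygen of an aldehyde group on C4, and C4-O9 rises to a double bond, while C3-C4 drops to a single bond. At the other end of the chain, C8-C2 rises to a double bond and C2-C1 drops to a single bond. In the product C1 is a stereocentre, carrying its hydrogen, the nitrogen-bearing ring, a vinyl group made of C2 and C8, and the methylene C3 that leads to the aldehyde. The nitrogen-bearing ring stands on C1 on both sides of the arrow, and none of its bonds is among those that change. The drawings settle the connectivity and nothing of the energy. In the calculation, the reacting atoms at the saddle point form a ring of six atoms, in a boat shape.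

Energies are electronic, at B3LYP-D3(BJ)/def2-SVP; the barrier is counted from the minimum at the reactant end of the path; each number in a solvent rests on single points at the gas-phase geometries and is set against the gas phase; 0.5 kcal/mol or less counts as about the same. The calculation gives this step a barrier of 30.7 kcal/mol in the gas phase. In acetonitrile the conductor-like model lowers the barrier by 1.4 kcal/mol and SMD lowers it by 0.9 kcal/mol. In toluene the conductor-like model lowers the barrier by 0.7 kcal/mol and SMD lowers it by 0.5 kcal/mol: the second counts as about the same as in the gas phase. In the conductor-like model the barrier comes out 0.7 kcal/mol lower in acetonitrile than in toluene. By charge is meant the IAO charge. The labelled atoms are C1, C2, C8, O9, C4 and C3 of the drawn chain, and at them C3-C1 forms, O9-C8 breaks, C4-O9 and C8-C2 rise to double bonds, and C3-C4 and C2-C1 drop to single bonds. At the transition state the labelled atoms bear 0.17 e more charge, signs aside, than at the reactant end of the path. Of every 100 steps computed alike whose labelled atoms bear over 0.10 e more charge, signs aside, at the transition state, acetonitrile in the conductor-like model lowers the barrier in 64, leaves it about the same in 20 and raises it in 16: this step is one of the 64 with the lower barrier; in SMD acetonitrile lowers this step's barrier.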